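On seeing `CO[C:5](=[CH2:1])[O:7][CH2:8][C:6](c1ccc(Br)cc1)=[CH2:4]>>CO[C:5]([CH2:1][CH2:4][C:6](c1ccc(Br)cc1)=[CH2:8])=[O:7]`, the forecaster thought that the methoxy group on C5 should matter. As drawn, from left to right, this step is a Claisen-type [3,3]-sigmatropic rearrangement of an allyl vinyl or allyl aryl ether, sulfide or amine.

The drawing can be read atom by atom. C5 carries the methoxy group and O7, and a double bond joins it to the methylene end C1. O7 is bonded to C8, and C8 to C6. C6 bears the para-bromophenyl group and a double bond to the methylene end C4. The C1-C4 bond forms and the O7-C8 bond breaks. C5-O7 rises to a double bond, as does C8-C6, while C1-C5 and C6-C4 each drop to a single bond. The reacting atoms C1, C5, O7, C8, C6 and C4 form a ring of six atoms at the transition state, and the shape of that ring is boat.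

The forecaster reasoned that the oxygen lone pair of the methoxy group would push electron density toward C1 and stabilize the developing carbonyl character at C5. It expected a lower barrier than that of the unsubstituted allyl vinyl ether. It also expected a looser transition state with a longer forming bond. The aryl group on C6 was thought to stabilize the allyl-like fragment weakly. The forecaster argued that the boat shape would suffer from eclipsing and a flagpole interaction between its ends. That shape should also give up some of the orbital alignment of a chair. The boat barrier should therefore stand above the barrier of a chair. The breaking O7-C8 bond was expected to be clearly stretched, and the forming C1-C4 bond should stay long. The forecaster reasoned that both bond changes would be equally advanced and concluded that the transition state would be central.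

The calculation comes next. What follows is electronic energy at B3LYP-D3(BJ)/def2-TZVP on geometries from B3LYP-D3(BJ)/def2-SVP in the gas phase wherever nothing else is named, with each barrier counted from the reactant at its lowest located minimum. The saddle point has a single imaginary frequency of 502i cm-1, and the path has a single stage. The step as a whole carries a -36.5 kcal/mol reaction energy in electronic energy between the separate, relaxed molecules of the two sides at B3LYP-D3(BJ)/def2-TZVP//B3LYP-D3(BJ)/def2-SVP in the gas phase. For the climb itself, the calculation gives a barrier of 19.5 kcal/mol in electronic energy above the reactant at its lowest located minimum at B3LYP-D3(BJ)/def2-TZVP//B3LYP-D3(BJ)/def2-SVP in the gas phase. The blind forecast of 28.5 kcal/mol for the barrier in electronic energy above the reactant at its lowest located minimum at B3LYP-D3(BJ)/def2-TZVP//B3LYP-D3(BJ)/def2-SVP in the gas phase lies 9.0 kcal/mol over the calculated value.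

The geometry is the next question. The breaking carbon-oxygen bond comes as an O7-C8 distance of 1.42 Å at the reactant end of the path, and the optimised structure has an O7-C8 distance of 1.83 Å at the transition state. The forecast of 1.95 Å for O7-C8 is 0.12 Å longer than the calculated value and counts as a hit. The new carbon-carbon bond comes to a C1-C4 distance of 1.54 Å at the product end of the path, set against a C1-C4 distance of 2.48 Å at the transition state. The forecast of 2.30 Å for C1-C4 is 0.18 Å shorter than the calculated value.

How far has each bond come? For this question, the charges are IAO charges and the bond orders are of Wiberg's kind, in the IAO basis, at B3LYP-D3(BJ)/def2-SVP. The two bonds that form and break carry a C1-C4 bond order of 0.27 at the transition state and an O7-C8 bond order of 0.50. On the carbonyl side of the ring stand a C5-O7 bond order of 1.31 and a C1-C5 bond order of 1.48. The allyl side has a C8-C6 bond order of 1.28 and a C6-C4 bond order of 1.54. C1-C4 has made 27% of its change in bond order, and O7-C8 has made 46% of its change in bond order. At the transition state, O7-C8 is further along than C1-C4. The motion across the saddle point divides in its own way: O7-C8 makes up 70% of the stretching of the two forming and breaking bonds in the imaginary mode, and C1-C4 makes up 30% of the stretching of the two forming and breaking bonds in the imaginary mode. The two forming and breaking bonds have made 37% of their change in bond order on average at the transition state, with a synchronicity of 0.73 at the transition state. As to the look of the saddle point, the blind forecast that the transition state would be central does not hold: the transition state is early.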